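When the diene `[CH2:2]=[CH:5][C:4](=[CH2:9])C` meets the anhydride `[CH2:8]=[C:6]1CC(=O)OC1=O`, which of four ways of closing a new ring comes with the smallest barrier?

Start with what the two molecules bring. The diene has a methyl group on C4, and its two ends are C2 and C9. The anhydride is a ring of five atoms, and its one carbon-carbon double bond, C6-C8, stands outside that ring: C6 is a ring atom, C8 is a methylene end.

Each end of the diene has to bond to one end of that double bond, and there are two ways to pair them. In the meta pairing, C2-C8 forms and C9-C6 forms, as written in `C[C:4]([CH:5]=[CH2:2])=[CH2:9].O=C1C[C:6](=[CH2:8])C(=O)O1>>C[C:4]1=[CH:5][CH2:2][CH2:8][C@@:6]2(CC(=O)OC2=O)[CH2:9]1`. In the para pairing, C2-C6 forms and C9-C8 forms, as written in `C[C:4]([CH:5]=[CH2:2])=[CH2:9].O=C1C[C:6](=[CH2:8])C(=O)O1>>C[C:4]1=[CH:5][CH2:2][C@:6]2(CC(=O)OC2=O)[CH2:8][CH2:9]1`. Both pairings share the rest of the change: C5-C4 rises to a double bond, and C2-C5, C4-C9 and C6-C8 each drop to a single bond. The meta product is drawn as `C[C:4]1=[CH:5][CH2:2][CH2:8][C@@:6]2(CC(=O)OC2=O)[CH2:9]1`, the exo para product as `C[C:4]1=[CH:5][CH2:2][C@@:6]2([CH2:8][CH2:9]1)CC(=O)OC2=O`. In both, C6 is shared by the old ring of five atoms and a new ring of six.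

Each pairing can go exo or endo. That makes four paths, named exo meta, endo meta, exo para and endo para, and on each the reacting atoms form a ring of six atoms at the transition state.

Three questions are open. How far have the new bonds come at each transition state? How high is each barrier, and does any path stand clear of the rest? And of the two new bonds, which has come further on each path?

To follow the bonds, one note on the measure: charges are IAO charges and bond orders are Wiberg bond orders in the IAO basis, at B3LYP-D3(BJ)/def2-SVP. The transition state is early in all four paths. For the heights, barriers are counted from the separated molecules; unless something else is named they are given in electronic energy, in the gas phase, at ωB97M-V/def2-TZVP//B3LYP-D3(BJ)/def2-SVP.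

Take the exo meta path. On average the two forming bonds stand at 35% of their change in bond order at the transition state of the exo meta path, with a synchronicity of 0.72 at the transition state of the exo meta path. The calculation has a barrier on the exo meta path of 16.8 kcal/mol in electronic energy above the separated molecules at ωB97M-V/def2-TZVP//B3LYP-D3(BJ)/def2-SVP in the gas phase.

Next, the endo meta path. On average the two forming bonds stand at 35% of their change in bond order at the transition state of the endo meta path, with a synchronicity of 0.67 at the transition state of the endo meta path. Its transition state comes with a barrier on the endo meta path of 16.2 kcal/mol in electronic energy above the separated molecules at ωB97M-V/def2-TZVP//B3LYP-D3(BJ)/def2-SVP in the gas phase.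

On to the exo para path. On average the two forming bonds stand at 34% of their change in bond order at the transition state of the exo para path, with a synchronicity of 0.66 at the transition state of the exo para path. This path shows a barrier on the exo para path of 16.6 kcal/mol in electronic energy above the separated molecules at ωB97M-V/def2-TZVP//B3LYP-D3(BJ)/def2-SVP in the gas phase.

And the endo para path. On average the two forming bonds stand at 34% of their change in bond order at the transition state of the endo para path, with a synchronicity of 0.62 at the transition state of the endo para path. It has a barrier on the endo para path of 15.7 kcal/mol in electronic energy above the separated molecules at ωB97M-V/def2-TZVP//B3LYP-D3(BJ)/def2-SVP in the gas phase.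

Set the paths side by side. Within the meta pairing, the barrier in electronic energy above the separated molecules at ωB97M-V/def2-TZVP//B3LYP-D3(BJ)/def2-SVP in the gas phase on the exo meta path, 16.8 kcal/mol, and that on the endo meta path, 16.2 kcal/mol, are about the same. Within the para pairing, the barrier in electronic energy above the separated molecules at ωB97M-V/def2-TZVP//B3LYP-D3(BJ)/def2-SVP in the gas phase on the endo para path, 15.7 kcal/mol, and that on the exo para path, 16.6 kcal/mol, are about the same. Across the pairings, the barrier in electronic energy above the separated molecules at ωB97M-V/def2-TZVP//B3LYP-D3(BJ)/def2-SVP in the gas phase of the endo para path and that of the endo meta path lie 0.5 kcal/mol apart, which counts as about the same, and the endo para path and the endo meta path lie too close to name a winner. Over all four paths the calculation finds a range of 1.1 kcal/mol between the lowest and the highest value of the barrier in electronic energy above the separated molecules at ωB97M-V/def2-TZVP//B3LYP-D3(BJ)/def2-SVP in the gas phase in the series.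

What do the products add? In rising order of the reaction energy in electronic energy between the separate, relaxed molecules of the two sides at ωB97M-V/def2-TZVP//B3LYP-D3(BJ)/def2-SVP in the gas phase: the endo meta path, -48.5 kcal/mol, and the endo para path, -48.5 kcal/mol, and the exo meta path, -48.5 kcal/mol, and the exo para path, -48.5 kcal/mol, about the same.

What does C6 carry at these transition states? The meta paths show C6 with a charge of -0.07 e at the transition state of the exo meta path and C6 with a charge of -0.08 e at the transition state of the endo meta path. The para paths show C6 with a charge of -0.09 e at the transition state of the exo para path and C6 with a charge of -0.10 e at the transition state of the endo para path.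

Which new bond has come further on each path? For the meta pairing, at the transition state of the exo meta path, C9-C6 is less advanced than C2-C8, and at the transition state of the endo meta path, C2-C8 is further along than C9-C6. For the para pairing, at the transition state of the exo para path, C2-C6 is less advanced than C9-C8, and C9-C8 is further along than C2-C6 at the transition state of the endo para path.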